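The step as drawn is `C[C:10](=[O:4])[CH:1]=[C:2]=[O:8].Brc1ccc([C:7]#[CH:6])cc1>>C[c:10]1[o:4][c:7](-c2ccc(Br)cc2)[cH:6][c:2](=[O:8])[cH:1]1`. What do the structures say before any energy enters? C2 carries O8 and is joined to C1, a carbon with one hydrogen. C10, joined to C1, carries O4 and a methyl group. On the alkyne, C6 carries a hydrogen and C7 a para-bromophenyl ring. Two bonds form, O4-C7 and C2-C6, and the product as drawn has a six-membered ring. As drawn, from left to right, this step is a [4+2] cycloaddition of an alpha-oxoketene with an alkyne to a 4H-pyran-4-one.

What has to be known about a barrier for this step? Its level, to begin with. The saddle point and the minima on both sides were optimised at B3LYP-D3(BJ)/def2-SVP in the gas phase, and each other level here is a single point on those geometries. How far does the barrier differ from one level to another? And the reaction energy? A convention comes before any answer: unless something else is named, an energy here is an electronic energy at B3LYP-D3(BJ)/def2-SVP in the gas phase, and a barrier is counted from the separated molecules.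

What does taking away the dispersion term do, with the basis set kept? Going from B3LYP-D3(BJ)/def2-SVP to B3LYP/def2-SVP//B3LYP-D3(BJ)/def2-SVP, in electronic energy in the gas phase, raises the barrier, counted from the separated molecules, by 6.2 kcal/mol. What does a change of basis set do, with the dispersion term kept? Going from B3LYP-D3(BJ)/def2-SVP to B3LYP-D3(BJ)/6-31G(d)//B3LYP-D3(BJ)/def2-SVP, in electronic energy in the gas phase, lowers the barrier, counted from the separated molecules, by 1.9 kcal/mol. Going from B3LYP-D3(BJ)/def2-SVP to B3LYP-D3(BJ)/def2-TZVP//B3LYP-D3(BJ)/def2-SVP, in electronic energy in the gas phase, raises the barrier, counted from the separated molecules, by 2.9 kcal/mol. And a change of functional? Going from B3LYP-D3(BJ)/def2-SVP to PBE0-D3(BJ)/def2-TZVP//B3LYP-D3(BJ)/def2-SVP, in electronic energy in the gas phase, raises the barrier, counted from the separated molecules, by 1.3 kcal/mol. Going from B3LYP-D3(BJ)/def2-SVP to ωB97X-D/def2-SVP//B3LYP-D3(BJ)/def2-SVP, in electronic energy in the gas phase, raises the barrier, counted from the separated molecules, by 5.7 kcal/mol.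

Shifts alone leave open what each barrier is, so the values are needed in the same order. The geometry's own level starts the list with a barrier of 10.8 kcal/mol in electronic energy above the separated molecules at B3LYP-D3(BJ)/def2-SVP in the gas phase. Next stands a barrier of 17.0 kcal/mol in electronic energy above the separated molecules at B3LYP/def2-SVP//B3LYP-D3(BJ)/def2-SVP in the gas phase. The two changes of basis set bring a barrier of 8.9 kcal/mol in electronic energy above the separated molecules at B3LYP-D3(BJ)/6-31G(d)//B3LYP-D3(BJ)/def2-SVP in the gas phase. Beside it stands a barrier of 13.7 kcal/mol in electronic energy above the separated molecules at B3LYP-D3(BJ)/def2-TZVP//B3LYP-D3(BJ)/def2-SVP in the gas phase. The changes of functional bring a barrier of 12.0 kcal/mol in electronic energy above the separated molecules at PBE0-D3(BJ)/def2-TZVP//B3LYP-D3(BJ)/def2-SVP in the gas phase. The list closes with a barrier of 16.5 kcal/mol in electronic energy above the separated molecules at ωB97X-D/def2-SVP//B3LYP-D3(BJ)/def2-SVP in the gas phase.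

What separates the two ends of the step? The calculation starts here from a -63.9 kcal/mol reaction energy in electronic energy between the separate, relaxed molecules of the two sides at B3LYP-D3(BJ)/def2-SVP in the gas phase. Then comes a -57.3 kcal/mol reaction energy in electronic energy between the separate, relaxed molecules of the two sides at B3LYP/def2-SVP//B3LYP-D3(BJ)/def2-SVP in the gas phase. For the basis sets, the entry is a -64.8 kcal/mol reaction energy in electronic energy between the separate, relaxed molecules of the two sides at B3LYP-D3(BJ)/6-31G(d)//B3LYP-D3(BJ)/def2-SVP in the gas phase. Its partner entry is a -55.7 kcal/mol reaction energy in electronic energy between the separate, relaxed molecules of the two sides at B3LYP-D3(BJ)/def2-TZVP//B3LYP-D3(BJ)/def2-SVP in the gas phase. For the functionals, there is a -64.9 kcal/mol reaction energy in electronic energy between the separate, relaxed molecules of the two sides at PBE0-D3(BJ)/def2-TZVP//B3LYP-D3(BJ)/def2-SVP in the gas phase. The remaining entry is a -65.4 kcal/mol reaction energy in electronic energy between the separate, relaxed molecules of the two sides at ωB97X-D/def2-SVP//B3LYP-D3(BJ)/def2-SVP in the gas phase.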